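What separates the two computed barriers of the step `C=[C:8]([C:2](=O)O)[C:3](=C)[NH2:1]>>O=[C:2](O)[NH2:1].C=[C:8]=[C:3]=C`, where does this step stand among its like, and what allowance does that give a next step of the kind? C2-N1 has to be made, C2-C8 and C3-N1 have to be broken, and C8-C3 rises to a double bond. The steps classed with this one are steps that start from one molecule, taken from two public data sets and computed anew; they share one pattern of bonds with it: a carbon-nitrogen bond forms, a carbon-carbon bond breaks, a carbon-nitrogen bond breaks and a carbon-carbon single bond becomes a double bond. In the steps of one class the same bonds change and the same ones share an atom; the members have at most 10 non-hydrogen atoms. The reactant is a butadiene whose two inner carbons carry the substituents. C8 bears a methylene end and the carboxylic acid group, whose carbon is C2, and it is joined to C3. C3 bears the other methylene end and the amino group, whose nitrogen is N1. The carboxyl carbon C2 and the nitrogen N1 stand on neighbouring carbons, three bonds apart along the path through C8 and C3. At the saddle point the reacting atoms N1, C2, C8 and C3 form a ring of four atoms. One molecule gives two. In the carbamic acid, C2 now bears N1 beside its carbonyl oxygen and its hydroxyl group. The butatriene is a chain of four carbons joined by three double bonds, with C8 and C3 at its centre. The geometries come from B3LYP-D3(BJ)/def2-SVP; the barriers, electronic energies in the gas phase, count from the minimum at the reactant end of the path. At B3LYP-D3(BJ)/def2-SVP this step's barrier is 88.0 kcal/mol, at ωB97M-V/def2-TZVP 91.6 kcal/mol: a move by +3.6 kcal/mol. That move has a median of +3.8 kcal/mol in its class (419 steps computed alike) and runs from +0.7 kcal/mol to +7.7 kcal/mol in eight of ten: this step lies inside that span. Here the allowance outweighs the class's median move, +3.8 kcal/mol; the barrier at ωB97M-V/def2-TZVP of a next step computed alike is estimated by its barrier at B3LYP-D3(BJ)/def2-SVP with the class's median added, give or take 3.9 kcal/mol: eight of ten or more of the counted steps lay inside. Taken as it is, this step's barrier at B3LYP-D3(BJ)/def2-SVP misses the one at ωB97M-V/def2-TZVP by 3.6 kcal/mol; with the median added it reads 91.8 kcal/mol and misses by 0.2 kcal/mol: within the allowance. The 419 steps counted include this step.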